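`[CH:5]#[N+:9][O-:3].C[C:1](C)=[CH2:7]>>C[C:1]1(C)[CH:5]=[N:9][O:3][CH2:7]1`

`Fc1cccc([C:5]#[N+:9][O-:3])c1.C[C:1](C)=[CH2:7]>>C[C:1]1(C)[C:5](c2cccc(F)c2)=[N:9][O:3][CH2:7]1`

The two reactions drawn here belong to one class: read from left to right, each is a 1,3-dipolar cycloaddition of a nitrile oxide to an alkene.

The single change between the two structures lies on C5: the hydrogen member bears a hydrogen atom there, and the 3-fluorophenyl member bears a 3-fluorophenyl group. C5 gains a new bond in the reaction, and the changed group therefore sits directly on a reacting atom. In each member one reactant is the nitrile oxide, a chain of three atoms in which C5 is triply bonded to N9, which carries a positive formal charge, and N9 is singly bonded to O3, which carries a negative formal charge. The other reactant is the same alkene in both members: C7 is its methylene end, double-bonded to C1, and C1 bears two methyl groups. Two bonds form, C5-C1 and O3-C7, and these join the ends of the chain to the two alkene carbons. C5-N9 drops to a double bond and C1-C7 drops to a single bond. No bond is drawn as breaking. Each product is an uncharged five-membered ring, an isoxazoline, running through C1, C5, N9, O3 and C7, with the two methyl groups on C1 and the changed group outside the ring on C5.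

Both levels use one set of geometries, optimised at B3LYP-D3(BJ)/def2-SVP; which barrier is the lower is said only for gaps over 1.0 kcal/mol; all barriers here are electronic energies in the gas phase; for either member a barrier is the height above the separated molecules.

At B3LYP-D3(BJ)/def2-SVP the calculation gives 14.1 kcal/mol for the hydrogen member and 13.4 kcal/mol for the 3-fluorophenyl member; the gap, 0.7 kcal/mol, is too close to call.

At ωB97M-V/def2-TZVP the barrier is 18.6 kcal/mol for the hydrogen member and 17.4 kcal/mol for the 3-fluorophenyl member, a gap of 1.2 kcal/mol with the 3-fluorophenyl member as the lower.

Between B3LYP-D3(BJ)/def2-SVP and ωB97M-V/def2-TZVP the two barriers move by +4.5 kcal/mol (the hydrogen member) and +4.0 kcal/mol (the 3-fluorophenyl member); the gap between the two, counted as the 3-fluorophenyl member's barrier less the hydrogen member's, changes from -0.7 kcal/mol to -1.2 kcal/mol, by 0.5 kcal/mol.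

Over 781 counted pairs, made of 884 reactions of this class, the sizes of the moves have these medians: 4.8 kcal/mol for a barrier, 0.3 kcal/mol for a gap; for eight of ten gaps the move is 0.6 kcal/mol or less; the order that is called at B3LYP-D3(BJ)/def2-SVP, in 445 pairs, stands at ωB97M-V/def2-TZVP in 409, is turned round in none and is too close to call in 36; the count takes in this pair too.

Should a further pair of this class come up, the gap at B3LYP-D3(BJ)/def2-SVP carries over to ωB97M-V/def2-TZVP as it is, within 0.6 kcal/mol in eight cases of ten; against a gap's 0.3 kcal/mol, a barrier's own median move is 4.8 kcal/mol: twice as much or more; how true either level is lies outside these numbers.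

Worked on this pair: a move of 0.5 kcal/mol, within the allowance of 0.6 kcal/mol; the order of the two is too close to call at B3LYP-D3(BJ)/def2-SVP and called at ωB97M-V/def2-TZVP, with the 3-fluorophenyl member the lower.

How often such an estimate holds was counted on some computed cases of the class; for further cases it may hold less often.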